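How high is the barrier when a cobalt hydride passes its hydrogen to an alkene held on the same metal? The case discussed here is a single step, drawn as follows: `[CoH:5]<-1(<-[C-:2]#[O+])(<-[P:6](C)(C)c2ccccc2)(<-[C-]#[O+])<-[CH:1](=[CH2:3]1)NC(N1N=C(C[C@@H]1c1cccs1)c1ccc(OC)cc1)=S>>[Co:5](<-[P:6](C)(c1ccccc1)C)(<-[C-:2]#[O+])([CH2:3][CH2:1]NC(N1N=C(c2ccc(cc2)OC)C[C@@H]1c1cccs1)=S)<-[C-]#[O+]`

The step is a hydride shift from cobalt to the inner carbon of a bound alkene. In the starting complex Co5 holds dimethylphenylphosphine and two carbon monoxide ligands. The alkene is C1-C3, a vinyl group whose inner carbon C1 carries the nitrogen of a thiourea. The thiourea ends in a dihydropyrazole ring, and that ring bears a thienyl group at its stereocentre and a methoxyphenyl group on its imine carbon. None of this far end touches the metal in either drawing, and the sulfur stays on its thiocarbonyl carbon throughout. The moving part is the set of H5, C1 and Co5, with C3 beside them. In the end drawing, C3 is a methylene carbon bonded to Co5, and C1 holds the former H5 and the thiourea nitrogen. C1-H5 forms while Co5-H5 and Co5-C1 turn into an agostic contact. Both geometries and energies come from a neural network potential named OrbMol v2; OrbMol v2 approximates ωB97M-V/def2-TZVPD, and a small network taught at that level on similar steps corrected both geometries and energies.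

The drawing leaves several matters open, and a careful reader takes them in turn. Does H5 leave the metal entirely? The drawing omits it, but at the end H5 and C1 are still held by Co5, an agostic contact. How does the alkene lie before the shift begins? At the start the alkene lies across the line from Co5 to H5, so its turn is part of the climb. Where does the phosphine stand relative to the moving hydrogen? At the start P6 stands opposite H5 on Co5, and at the end it still stands opposite H5. How many arrangements of the ligands enter the discussion? One arrangement of the ligands was computed. Which spin state applies? All three points were treated as singlets.

The shape can now be followed through the three points. How far has H5 travelled at the saddle point? C1-H5 is 1.57 Å in the transition structure and 1.24 Å in the second minimum. Co5-H5 is 1.51 Å in the transition state, against 1.46 Å in the first minimum and 1.63 Å in the second minimum. Does C1 loosen from the metal? In the first minimum Co5-C1 is 2.07 Å, at the saddle point 2.14 Å, in the second minimum 2.14 Å. What happens inside the former alkene? C1-C3 moves from 1.40 Å in the first minimum to 1.41 Å at the saddle point and to 1.47 Å in the second minimum. And the outer carbon? Co5-C3 passes from 2.05 Å at the transition state to 1.97 Å in the second minimum. The remaining ligands on cobalt complete the picture. Co5-P6 is 2.23 Å in the first minimum, 2.15 Å at the transition state and 2.12 Å in the second minimum. Co5-C2 goes from 1.77 Å through 1.78 Å at the transition state to 1.82 Å.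

With the shape in view, the opening question can be answered. The scale is gas-phase electronic energy, from the starting form. The step carries a barrier of 14.7 kcal/mol. The barrier rests on one initial conformer. The end lies 13.1 kcal/mol above the start. In one direction, forward or back, the barrier is near the method's error. The electronic energies hold no zero-point energy, and a hydrogen moves in this step. No other reactive group of the molecule was examined. Only this one step of the cycle was computed. Which carbon ends on cobalt was set by the drawing and not found by the calculation.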